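The forecaster saw the structures, the bonds that change and what was asked, and it saw no number of the calculation. The reaction as drawn is `C(F)(F)(F)c1cc(cc2c(Cl)c(C(=O)N3CC[C@@]4(CN(C(=O)O4)C)[C@@H:3]([CH2:9]3)[O:2][C:7](C)=[O:4])nn12)C1CC1>>C[C:7]([OH:4])=[O:2].CN1C(O[C@@]2([CH:3]=[CH:9]N(C(=O)c3c(c4n(n3)c(cc(C3CC3)c4)C(F)(F)F)Cl)CC2)C1)=O`. The drawing shows a loss of acetic acid from an acetate. In the reactant, O2 joins the carbonyl carbon C7 to the ring carbon C3, C7 also carries O4, and H9 is bonded to C9, the ring carbon between C3 and the amide nitrogen. As drawn, O4-H9 forms, while O2-C3 and C9-H9 break. C7-O4 becomes a single bond, C7-O2 turns into a double bond, and C3-C9 turns into a double bond in the ring.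

The forecaster pictured O4 reaching around to take H9 as O2-C3 broke. It reasoned that the alkyl-oxygen bond should run ahead of the proton transfer. The forecaster pictured an ion-pair-like transition state with a partly cationic C3, and it expected O2-C3 to be strongly stretched. The forecaster judged that a secondary centre at C3 should help. It reasoned that the oxygen on the neighbouring spiro carbon would disfavour positive charge at C3. The forecaster thought that the amide nitrogen should make H9 more acidic. It argued that conjugation in the enamide product should offset part of the penalty. The forecaster concluded that the spiro oxygen and the acidifying effect at C9 would roughly cancel. It reasoned that the barrier should then stay at the level of an ordinary secondary acetate in the gas phase. The forecaster expected the proton to stand between C9 and O4, slightly closer to O4. It argued that cationic character at C3 should make C9-H9 easy to release.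

Both geometries and energies were produced by a neural network potential named OrbMol v2. The potential stands in for ωB97M-V in def2-TZVPD. Every electronic energy carries a correction from a small network trained on like steps at the potential's target DFT level. Counting starts at the reactant-side minimum, with gas-phase electronic energy. The calculation gives a barrier of 49.1 kcal/mol. The blind guess of 49.0 kcal/mol for the barrier turned out 0.1 kcal/mol too low. For the overall step there is a 6.1 kcal/mol reaction energy, between the minima at either end, with the products together as one complex. The path was traced from one initial conformer.

Next come the bonds themselves. The two bonds that break show O2-C3 at 1.43 Å in the path's first minimum and a C9-H9 distance of 1.08 Å at the start of the path. The bond that forms shows an O4-H9 separation of 0.97 Å at the product end. How far has each bond changed at the saddle point? The Wiberg bond orders stem from GFN2-xTB. The three bonds around the moving hydrogen and the ester oxygen appear as O2-C3 with a bond order of 0.41 in the transition structure, C9-H9 with a bond order of 0.41 and O4-H9 with a bond order of 0.40. Around the acetyl carbon, the structure has C7-O4 with a bond order of 1.43 and C7-O2 with a bond order of 1.43. In the ring, it has C3-C9 with a bond order of 1.33. The carbon side of H9 shows C9-H9 at 1.38 Å in the transition structure. The ester side shows an O2-C3 separation of 1.90 Å in the transition state. The guess of 2.10 Å for O2-C3 was 0.20 Å too long. The oxygen side of H9 shows O4-H9 at 1.24 Å in the transition structure. The guess of 1.27 Å for O4-H9 ended up 0.03 Å too long. Electronic energies contain no zero-point energy, while a hydrogen moves in this step.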